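One bond has to be made and two have to be broken in `C[C:6](=[CH2:7])[CH:8]1O[C:9]1(C)[CH3:2]>>C[C:6]([CH3:7])=[CH:8]O[C:9](C)=[CH2:2]`. C7-H2 forms. C2-H2 breaks, and C9-C8 breaks. A class here gathers steps in which the same bonds change; in this step a carbon-hydrogen bond forms, a carbon-carbon bond breaks, a carbon-hydrogen bond breaks, two carbon-carbon single bonds become double bonds and a carbon-carbon double bond becomes a single bond; its fellow members are steps that start from one molecule, from two public data sets, recomputed here. In the steps of one class the same bonds change and the same ones share an atom; the members have at most 10 non-hydrogen atoms.

The reactant is an epoxide, its three-membered ring made of C8, C9 and one oxygen. C8 bears one hydrogen and an alkenyl group attached through C6, and C6 carries a methyl group and a double bond to the methylene end C7. C9 bears two methyl groups, and one of them is C2, the carbon that holds H2. H2 moves from C2 to C7, and the epoxide ring opens where C9-C8 breaks. At the saddle point the reacting atoms C7, C6, C8, C9, C2 and H2 form a ring of six atoms. New in the product, an open-chain ether, are two double bonds: C9-C2 rises to a double bond and C6-C8 rises to a double bond, while C7-C6 drops to a single bond. C7 is now a methyl group beside the methyl group already on C6, C8 bears one hydrogen and the ether oxygen at its double bond, and C9 bears a methyl group and the methylene end C2.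

Gas phase, electronic energies, barriers from the minimum at the reactant end of the path; the geometries come from B3LYP-D3(BJ)/def2-SVP. The barrier of this step: 59.9 kcal/mol at B3LYP/def2-SVP; 58.5 kcal/mol at B3LYP-D3(BJ)/def2-SVP; the move, -1.4 kcal/mol. That move has a median of -1.0 kcal/mol in its class (50 steps computed alike) and runs from -1.5 kcal/mol to -0.2 kcal/mol in eight of ten: this step lies inside that span. For a next step of this class computed alike, add the class's median to its barrier at B3LYP/def2-SVP and allow 0.8 kcal/mol either way for the barrier at B3LYP-D3(BJ)/def2-SVP: the sum lay that near in eight of ten or more of the steps counted. If nothing is added, this step's barrier at B3LYP/def2-SVP is 1.4 kcal/mol off the one at B3LYP-D3(BJ)/def2-SVP; with the median added the sum reads 58.9 kcal/mol and misses by 0.4 kcal/mol: within the allowance. This step is itself among the 50 steps counted.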